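Two carbonyl carbons flank one nitrogen in `N[O:9][C:1](=O)[NH:7][CH:6]=O`. C1 bears a doubly bonded oxygen and, through O9, the aminooxy group, whose amino nitrogen is bonded to O9. C6 is the carbon of a formyl group, with one hydrogen and a doubly bonded oxygen. N7 stands between C1 and C6 and bears one hydrogen. The reactant and both products are drawn as neutral molecules, with no formal charge on any atom. The step as drawn is `N[O:9][C:1](=O)[NH:7][CH:6]=O>>O=[C:1]=[NH:7].N[O:9][CH:6]=O`. The steps of its class are taken from two public data sets and computed anew: those in which the same pattern of bonds between the same elements forms, breaks and changes in order.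

One molecule gives two in this step, and four atoms take part in the changes: C1, N7, C6 and O9. C6-O9 forms. N7-C6 breaks, and C1-O9 breaks. N7-C1 rises to a double bond. The aminooxy group thus passes from C1 to C6, and the formyl group parts from N7. The bond between O9 and the amino nitrogen stays as drawn, as do the hydrogen on N7, the hydrogen on C6 and both carbon-oxygen double bonds. At the saddle point the reacting atoms form a ring of four atoms, joined in the sequence C1, N7, C6, O9.

The products are `[NH:7]=[C:1]=O`, which is isocyanic acid, and `N[O:9][CH:6]=O`. In the first, C1 now bears two double bonds, one to its oxygen and a new one to N7. In the second, C6 now bears O9 where N7 stood in the reactant.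

Barriers from the minimum at the reactant end of the path, in electronic energy, in the gas phase, on geometries optimised at B3LYP-D3(BJ)/def2-SVP. This step's barrier reads 56.7 kcal/mol at B3LYP/def2-SVP and 56.0 kcal/mol at B3LYP-D3(BJ)/def2-SVP, a move by -0.7 kcal/mol. Among the 143 steps of its class computed alike the median move is -0.3 kcal/mol; between -1.0 kcal/mol and +0.3 kcal/mol lie eight of ten: this step lies inside that span. The class's median move, -0.3 kcal/mol, is small: what counts on a next step of this class computed alike is the allowance: the barrier at B3LYP/def2-SVP with the median added came within 0.7 kcal/mol of the barrier at B3LYP-D3(BJ)/def2-SVP in eight of ten or more of these steps. This step's own sum, 56.4 kcal/mol, misses its barrier at B3LYP-D3(BJ)/def2-SVP by 0.4 kcal/mol: within the allowance; taken as it is, the barrier at B3LYP/def2-SVP misses that at B3LYP-D3(BJ)/def2-SVP by 0.7 kcal/mol; this step is one of the 143 steps counted.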